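`CC[S:7]([CH2:5][CH3:8])=[N:3]S(=O)(=O)c1ccco1`

Student: Which bonds change when this sulfilimine comes apart, and what can its structures tell me about the step?

Tutor: Start with the groups at the reacting atoms. S7 carries two ethyl groups and a double bond to N3, and N3 carries a sulfonyl group whose sulfur also bears two oxygens and a furan ring, joined through the ring carbon next to the ring oxygen. One ethyl group takes part through C5, the methylene carbon on S7, and C8, the methyl carbon beyond it, which holds H8. The reaction as drawn is `CC[S:7]([CH2:5][CH3:8])=[N:3]S(=O)(=O)c1ccco1>>[CH2:8]=[CH2:5].CC[S:7][NH:3]S(=O)(=O)c1ccco1`. The step drawn here, read from left to right, is a syn elimination of a sulfilimine over five centres, the nitrogen taking the beta hydrogen, giving an alkene and a sulfenamide.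

H8 passes from C8 to N3: the H8-C8 bond breaks and the H8-N3 bond forms. The C5-S7 bond breaks as well. C5 and C8 leave as ethene, `[CH2:8]=[CH2:5]`, and the C8-C5 bond rises to a double bond. The other fragment is the sulfenamide `CC[S:7][NH:3]S(=O)(=O)c1ccco1`, in which S7 holds its remaining ethyl group and a single bond to N3, and N3 holds the former H8 and the sulfonyl group.

Each barrier stands above the reactant at its lowest located minimum; no structure was relaxed in a solvent model: each such model acts on the gas-phase geometries as they are; every barrier here is an electronic energy at B3LYP-D3(BJ)/def2-SVP. This step's barrier is 23.2 kcal/mol in the gas phase and 25.6 kcal/mol in a conductor-like polarizable continuum model of toluene; the shift with the change of medium is +2.4 kcal/mol. With 95 steps of this class counted, the median of the shifts is +1.9 kcal/mol, and +0.7 kcal/mol to +2.5 kcal/mol is the span of eight in ten; this step, itself counted, lies within that span. As for a further step of this class, add 1.9 kcal/mol to its barrier in the gas phase to estimate the one in the conductor-like model of toluene, plus or minus 1.2 kcal/mol (so far does the span reach from its median); such a margin leaves the continuum model's own error aside; more than half of the median shift is margin here (1.2 kcal/mol of 1.9 kcal/mol): the direction carries to a further step, the size much less so. Worked through for this step, 23.2 kcal/mol plus 1.9 kcal/mol equals 25.1 kcal/mol; the barrier computed in the conductor-like model of toluene is 25.6 kcal/mol; the gap, 0.5 kcal/mol, lies inside the margin; had nothing been added, 2.4 kcal/mol would lie between the two. B3LYP-D3(BJ)/def2-SVP puts this step's gas-phase barrier too low: on the same geometries ωB97M-V/def2-TZVP gives 34.8 kcal/mol.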